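`c1ccc([N+:4](=[CH2:2])[O-:3])cc1.C[C:9]#[C:8]c1ccoc1>>C[C:9]1=[C:8](c2ccoc2)[CH2:2][N:4](c2ccccc2)[O:3]1`

`c1ccc([N+:4](=[CH2:2])[O-:3])cc1.C[C:9]#[C:8]c1ccco1>>C[C:9]1=[C:8](c2ccco2)[CH2:2][N:4](c2ccccc2)[O:3]1`

Read from left to right, both reactions drawn here are of one class: each is a 1,3-dipolar cycloaddition of a nitrone to an alkyne.

Both the 3-furyl member and the 2-furyl member start from one and the same nitrone, whose phenyl group sits on N4. In this molecule C2 is a methylene carbon joined by a double bond to N4, which carries a formal positive charge, and O3 is bonded to N4 and carries a formal negative charge. The partner in each member is an alkyne with the triple bond C8-C9, and C9 bears a methyl group in both. Two bonds form in each reaction: C2-C8 joins the methylene end of the nitrone to one alkyne carbon, and O3-C9 joins the nitrone oxygen to the other. C2-N4 drops to a single bond, and C8-C9 is drawn as a double bond in the product. The drawings show no bond that breaks. The one group that is changed is the furan ring on C8, a five-membered ring with one oxygen atom. C8 is itself an end of the new bond C2-C8: the changed group sits directly on a reacting atom. In the 3-furyl member, one ring carbon stands between the ring oxygen and the carbon attached to C8; in the 2-furyl member, the carbon attached to C8 is bonded directly to the ring oxygen. Each product has a five-membered ring of O3, N4, C2, C8 and C9, with the phenyl group on N4, the methyl group on C9 and the furyl group on C8.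

No structure is optimised anew in the solvent model: the geometries are the gas-phase ones; a gap is called only where it is larger than 1.0 kcal/mol; either member's barrier starts from the separated molecules; the barriers are given in electronic energy, all of them at B3LYP-D3(BJ)/def2-SVP.

In the gas phase the calculation gives 6.6 kcal/mol for the 3-furyl member and 3.3 kcal/mol for the 2-furyl member: the 2-furyl member has the lower barrier, by 3.3 kcal/mol.

In a conductor-like polarizable continuum model of acetonitrile the barrier is 9.7 kcal/mol for the 3-furyl member and 6.9 kcal/mol for the 2-furyl member: the two lie 2.8 kcal/mol apart, and the 2-furyl member has the lower barrier.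

The 3-furyl member's barrier moves by +3.1 kcal/mol from the gas phase to the conductor-like model of acetonitrile, the 2-furyl member's by +3.6 kcal/mol; with its sign, as the 2-furyl member's barrier less the 3-furyl member's, the gap reads -3.3 kcal/mol and then -2.8 kcal/mol: a move of 0.5 kcal/mol.

Across 438 counted pairs of 420 reactions in this class, by size, the median move is 4.0 kcal/mol for a barrier and 0.4 kcal/mol for a gap, and eight gaps of ten move by 0.9 kcal/mol or less; where the gap is called in the gas phase, in 285 pairs, the order holds in the conductor-like model of acetonitrile in 244, turns in 2 and is too close to call in 39; this pair is one of those counted.

Turning to a further pair of the class, carry the gap over from the gas phase to the conductor-like model of acetonitrile unchanged and allow 0.9 kcal/mol, which covers eight cases of ten; the barriers themselves move at least twice as far: 4.0 kcal/mol in the median against 0.4 kcal/mol; how true the continuum model is lies outside these numbers.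

This pair's own move of the gap, 0.5 kcal/mol, lies within the 0.9 kcal/mol that covers eight cases of ten; the order of the two holds, with the 2-furyl member the lower in the gas phase as in the conductor-like model of acetonitrile.

How often such an estimate holds was counted on some computed cases of the class; for further cases it may hold less often.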